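Read from the drawing, `C/[N+:7]([CH2-:6])=[CH:4]\[C:3](C)=O.C[C:1]#[C:9]Br>>C[N:7]1[CH2:6][C:1](C)=[C:9](Br)[C@H:4]1[C:3](C)=O` brings two small partners together, and each reacting atom carries its group in plain view. In the azomethine ylide, N7 bears a positive formal charge and holds three carbons: a methyl group, the methylene end C6, which bears the negative formal charge, and C4, joined to N7 by a double bond. C4 carries one hydrogen and the acetyl group, whose carbonyl carbon is C3. The two ends of the ylide are thus unlike: C6 has two hydrogens and nothing else beside N7, while C4 has the acetyl group on it. The bromoalkyne also has two unlike ends. C1 bears a methyl group, C9 bears the bromine, and a triple bond joins them.

Which end meets which can be read from the product. There, C4 is bonded to C9 and C6 is bonded to C1, so the carbon with the acetyl group stands next to the carbon with the bromine, and the methylene stands next to the carbon with the methyl group. Two bonds form, C4-C9 and C6-C1, in the same step. The product is a five-membered ring made of N7, C6, C1, C9 and C4, and it carries no formal charges. In that ring, C9-C1 is a double bond, with the bromine still on C9 and the methyl group still on C1. The methyl group also remains on N7. C4 now holds four different substituents: N7, C9, the acetyl carbon C3 and one hydrogen.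

No structure was relaxed in a solvent: each number there rests on single points at the gas-phase geometries and is set against the gas phase; energies are electronic, at B3LYP-D3(BJ)/def2-SVP, the barrier counted from the complex of the two partners; 0.5 kcal/mol or less counts as about the same. For the step that closes this ring, the calculation gives a barrier of 7.9 kcal/mol in the gas phase. Acetonitrile raises the barrier by 1.8 kcal/mol in the conductor-like model and raises it by 1.2 kcal/mol in SMD. Toluene raises the barrier by 1.0 kcal/mol in the conductor-like model and raises it by 0.4 kcal/mol in SMD: the second counts as about the same as in the gas phase. In the conductor-like model the barrier comes out 0.8 kcal/mol higher in acetonitrile than in toluene. By charge is meant the IAO charge. The labelled atoms are N7, the carbons C6 and C4 bonded to it, the acetyl carbon C3, and the alkyne carbons C1 and C9; at these atoms C4-C9 and C6-C1 form, N7-C4 drops to a single bond, and C9-C1 drops to a double bond. Signs aside, the labelled atoms bear about as much charge at the transition state as at the reactant end of the path. Take 100 steps computed alike whose labelled atoms bear about as much charge, signs aside, at the transition state: acetonitrile in the conductor-like model lowers the barrier in 51 of them, leaves it about the same in 33 and raises it in 16; this step is among the 16 with the higher barrier; in SMD acetonitrile raises this step's barrier.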